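`C[CH:6]=[O:3].C=[C:4]=[C:7]=N`

Four atoms, C6, O3, C7 and C4, make up the ring at the saddle point in which the bonds of `C[CH:6]=[O:3].C=[C:4]=[C:7]=N>>[H]/N=[C:7]1\[O:3][CH:6](C)[C:4]1=C` change. A class here gathers steps in which the same bonds change; in this step a carbon-carbon bond forms, a carbon-oxygen bond forms, a carbon-carbon double bond becomes a single bond and a carbon-oxygen double bond becomes a single bond; its fellow members are steps that start from two molecules, from a public data set, recomputed here. In the steps of one class the same bonds change and the same ones share an atom; the members have at most 10 non-hydrogen atoms. One molecule is acetaldehyde: its carbonyl carbon C6 carries a methyl group and one hydrogen and is doubly bonded to O3. The other is an open chain of four heavy atoms linked by three consecutive double bonds: a methylene carbon, then C4, then C7, then a nitrogen that bears one hydrogen. C4 and C7 are the inner atoms of this chain; each has two double bonds and carries no hydrogen. Both molecules are neutral as drawn. The carbonyl carbon C6 becomes attached to the inner carbon C4, and the new bond C6-C4 forms. The carbonyl oxygen O3 becomes attached to the neighbouring inner carbon C7, and the new bond O3-C7 forms. In the same step C7-C4 drops to a single bond, and C6-O3 drops to a single bond. The product contains a four-membered ring of one oxygen and three carbons. In that ring, C6 bears the methyl group and a hydrogen, C7 bears a double bond to the nitrogen, and C4 bears a double bond to the methylene carbon. The two barriers are taken from the separated molecules; one level serves throughout, B3LYP-D3(BJ)/def2-SVP, for geometries and harmonic frequencies too; free energies are for ideal gases at 1 atm each, 298.15 K; in this class two molecules meet at the saddle point. To reach a free energy of activation the electronic barrier is corrected for zero-point energy, for thermal enthalpy and, through minus the temperature times its change, for entropy. In electronic energy the barrier is 23.6 kcal/mol, in free energy 36.8 kcal/mol: this step's correction comes to +13.2 kcal/mol. Two molecules become one unit at the saddle point, so free motion turns into vibration: the entropy term alone comes to +12.8 kcal/mol. 181 steps counted for the class: a median correction of +13.7 kcal/mol, four in five between +12.1 kcal/mol and +15.3 kcal/mol; this step's correction lies inside that range. A margin of 1.6 kcal/mol around the electronic barrier plus 13.7 kcal/mol took in at least four in five of these steps: keep it for a further step. Checked on this step itself: 37.3 kcal/mol from the rule, 36.8 kcal/mol from the calculation, a distance of 0.5 kcal/mol, inside the margin.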